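The forecaster could see the structures and the bonds that change, and no number from the calculation. The step as drawn: `CC(=O)OC[c:7]1[n:8][n:9](C2CC2)[c:4](=O)[o:2]1>>CC(=O)OC[C:7]#[N+:8][N-:9]C1CC1.O=[C:4]=[O:2]`. The step drawn here, read from left to right, is a loss of carbon dioxide from a 1,3,4-oxadiazol-2(3H)-one to a nitrile imine. The ring on the left has five atoms: C7, N8, N9, C4 and O2. C7 carries the acetoxymethyl side chain, N9 the cyclopropyl group and C4 a carbonyl oxygen. Two ring bonds break, C7-O2 and N9-C4, and those are the two cuts to follow. On the right stand carbon dioxide, built from C4, O2 and the carbonyl oxygen, and an open chain with a triple bond between C7 and N8, a plus charge on N8 and a minus charge on N9.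

From these drawings the forecaster reasoned that a stable ring was being traded for carbon dioxide and a high-energy dipole with separated charges. The product side should therefore lie strongly uphill in electronic energy. The forecaster concluded that the transition state would be late, with both breaking bonds stretched past their ring values. The forecaster reasoned that N9-C4 would be the stronger of the two because of its partial double-bond character. C7-O2 should then stretch the further at the saddle point, and N9-C4 should stay the shorter. The forecaster guessed a figure for each length, and it guessed a figure for the barrier as well.

Take the carbon-oxygen bond of the ring first. The optimised structures have C7-O2 at 1.36 Å at the reactant end of the path and C7-O2 at 2.37 Å at the transition state. The forecast of 2.00 Å for C7-O2 proved 0.37 Å too short. Then the nitrogen-carbon bond: the path takes it from N9-C4 at 1.37 Å at the reactant end of the path to N9-C4 at 1.72 Å at the transition state. The forecast of 1.80 Å for N9-C4 proved 0.08 Å too long, which counts as a hit.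

Next come the electrons: charges are IAO charges and bond orders are Wiberg bond orders in the IAO basis, at B3LYP-D3(BJ)/def2-SVP. At the saddle point the two breaking ring bonds carry a C7-O2 bond order of 0.15 at the transition state and an N9-C4 bond order of 0.55. Set against the two ends of the path, C7-O2 stands at 86% of its change in bond order, and N9-C4 stands at 53% of its change in bond order. The two breaking bonds have made 70% of their change in bond order on average. The blind forecast that the transition state would be late holds: the transition state is late.

The links that stay inside the two fragments carry a C7-N8 bond order of 2.06 at the transition state, a C4-O2 bond order of 1.60 and an N8-N9 bond order of 1.40. On the oxygen of the breaking carbon-oxygen bond the charges are -0.30 e on O2 at the reactant end of the path and -0.49 e on O2 at the transition state. On its carbon partner the calculation has 0.30 e on C7 at the reactant end of the path and 0.14 e on C7 at the transition state. The path has a single stage.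

What remains is the cost of the whole step. Unless something else is named, an energy here is an electronic energy at ωB97M-V/def2-TZVP on geometries from B3LYP-D3(BJ)/def2-SVP in the gas phase and a barrier is counted from the minimum at the reactant end of the path. The step costs a 43.1 kcal/mol reaction energy between the minima at the two ends of the path, in electronic energy at ωB97M-V/def2-TZVP//B3LYP-D3(BJ)/def2-SVP in the gas phase. The crest of the path stands at a 60.6 kcal/mol barrier above the minimum at the reactant end of the path, in electronic energy at ωB97M-V/def2-TZVP//B3LYP-D3(BJ)/def2-SVP in the gas phase. The blind forecast of 37.0 kcal/mol for the barrier in electronic energy above the minimum at the reactant end of the path at ωB97M-V/def2-TZVP//B3LYP-D3(BJ)/def2-SVP in the gas phase proved 23.6 kcal/mol too low.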